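We have two reactions on the board, and one group separates them: the nitro group of `[CH2:4]=[CH:3][N+](=O)[O-]` is replaced by the methoxycarbonyl group of `[CH2:4]=[CH:3]C(=O)OC`. Everything else stays put, including the diene `[CH2:8]=[CH:6]/[CH:7]=[CH:1]/C#N`, which carries a cyano group on C1. The group that we change stands on C3, an atom that gains a bond in this step.

Let us read the step off the structures. Two bonds form, C8-C4 and C1-C3, and a six-membered ring closes. C6-C7 rises to a double bond. C4-C3, C8-C6 and C7-C1 each drop to a single bond.

That leaves us with some open questions. What does the swap on C3 do to the barrier? Does C1-C3, the new bond at the changed carbon, come along differently from C8-C4? And where does each reaction end?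

The level is ωB97M-V/def2-TZVP//B3LYP-D3(BJ)/def2-SVP in the gas phase and the energies are given in electronic energy, unless something else is named; a barrier is counted from the separated molecules. With that agreed, we can take up the barrier. Going from the methoxycarbonyl member to the nitro member raises the barrier in electronic energy above the separated molecules at ωB97M-V/def2-TZVP//B3LYP-D3(BJ)/def2-SVP in the gas phase by 1.2 kcal/mol, from 16.5 kcal/mol to 17.7 kcal/mol.

Now we turn to the two saddle points. The nitro transition state is endo, with the reacting atoms in a ring of six atoms. The methoxycarbonyl transition state is endo, with the ester carbonyl s-cis to the reacting C4-C3 double bond, and its reacting atoms also form a ring of six atoms.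

To follow the bonds we need one definition: by bond order is meant the Wiberg bond order in the IAO basis, at B3LYP-D3(BJ)/def2-SVP. We start from C1-C3, the bond at the carbon we changed, and then set C8-C4 beside it. Which of the two has come further? C8-C4 is further along than C1-C3 at the transition state of the nitro member, and C8-C4 is further along than C1-C3 at the transition state of the methoxycarbonyl member.

Setting the two members next to each other, the two members are about the same in the mean share of their change in bond order that the two forming bonds have made, the share of its change in bond order that C8-C4 has made, the share of its change in bond order that C1-C3 has made and the synchronicity, all at the transition state. And where do the two saddle points stand on the path? The transition state is early in both members.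

Next we go to the far side of the step, the finished ring. The nitro member comes to a reaction energy for the nitro member of -44.8 kcal/mol in electronic energy between the separate, relaxed molecules of the two sides at ωB97M-V/def2-TZVP//B3LYP-D3(BJ)/def2-SVP in the gas phase. The methoxycarbonyl member comes to a reaction energy for the methoxycarbonyl member of -43.8 kcal/mol in electronic energy between the separate, relaxed molecules of the two sides at ωB97M-V/def2-TZVP//B3LYP-D3(BJ)/def2-SVP in the gas phase.

We finish with the two barriers at the level of the geometries, where the barrier in electronic energy above the separated molecules at B3LYP-D3(BJ)/def2-SVP in the gas phase for the methoxycarbonyl member, 9.0 kcal/mol, and that for the nitro member, 10.0 kcal/mol, are about the same.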